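Two carbonyl groups stand side by side in the reactant of this step, with an isopropenyl group at one end of the pair and a nitrogen at the other: `C=C(C)[C:6](=O)[C:7](=[O:4])[NH:2]O>>[O+:4]#[C-:7].C=C(C)[C:6](=O)[NH:2]O`. By its class are meant the steps of two public data sets, computed anew, that share its pattern of bonds formed, broken and changed in order between the same elements. In `C=C(C)[C:6](=O)[C:7](=[O:4])[NH:2]O`, C6 is a ketone carbon: it carries a doubly bonded oxygen, the isopropenyl group and C7. C7 is the second carbonyl carbon, with O4 doubly bonded to it and N2 as its third neighbour. N2 carries one hydrogen and a hydroxyl group, and C7 is the one carbon bonded to it. The isopropenyl group, with its terminal methylene and its methyl group, stands on C6 and holds none of the changing bonds. The same goes for the ketone oxygen on C6 and for the hydroxyl group on N2.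

Four bonds change in this step. C6-C7 breaks, and the link between the two carbonyl carbons is lost. N2-C7 breaks as well, and N2-C6 forms, which moves the nitrogen from C7 to C6. C7 is left with O4 as its one neighbour, and C7-O4 rises to a triple bond as drawn, with a formal negative charge on C7 and a formal positive charge on O4. This pair of atoms leaves as carbon monoxide, `[C-:7]#[O+:4]`. In the other product, `C=C(C)[C:6](=O)[NH:2]O`, the new N2-C6 bond makes C6 an amide carbon, bearing its oxygen, the isopropenyl group and N2. At the saddle point, N2, C6 and C7 form a three-membered ring, and O4 lies outside that ring on C7. Counted from the minimum at the reactant end of the path: electronic energies, gas phase, geometries from B3LYP-D3(BJ)/def2-SVP throughout. At M06-2X/def2-TZVP this step's barrier is 69.2 kcal/mol, at ωB97M-V/def2-TZVP 68.6 kcal/mol: a move by -0.6 kcal/mol. Eight of ten of the 58 steps of its class computed alike show a move between -0.9 kcal/mol and +0.8 kcal/mol, with a median of +0.1 kcal/mol: this step lies inside that span. Between M06-2X/def2-TZVP and ωB97M-V/def2-TZVP the class's median move is small, +0.1 kcal/mol: on a next step of this class computed alike it is the allowance that counts: 1.0 kcal/mol around the barrier at M06-2X/def2-TZVP with the median added, as in eight of ten or more of these steps. On this step itself 69.2 kcal/mol with the median added gives 69.3 kcal/mol, 0.7 kcal/mol from the 68.6 kcal/mol at ωB97M-V/def2-TZVP: within that allowance; with nothing added the two barriers lie 0.6 kcal/mol apart; this step is itself among the 58 steps counted.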